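`C/[N:5]=[CH:7]/[O:3][C:2](=O)c1ccc(C(F)(F)F)cc1>>C[N:5]([CH:7]=[O:3])[C:2](=O)c1ccc(C(F)(F)F)cc1`

`C/[N:5]=[CH:7]/[O:3][CH:2]=O>>C[N:5]([CH:7]=[O:3])[CH:2]=O`

The two reactions drawn here belong to one class: read from left to right, each is a Mumm rearrangement.

The single change between the two structures is the group on C2: the 4-(trifluoromethyl)phenyl member carries there a benzene ring with a trifluoromethyl group para to the point of attachment, and the hydrogen member carries a hydrogen atom. C2 is an atom that gains one bond and loses another. The changed group therefore sits directly on a reacting atom, and in the 4-(trifluoromethyl)phenyl member its trifluoromethyl group lies further off, across the ring.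

Everything else in the two reactants is the same. C2 is a carbonyl carbon joined through O3 to C7; C7 bears one hydrogen and is doubly bonded to N5, and N5 bears a methyl group. Each reaction takes place within one molecule, with no second reactant. In both, N5-C2 forms and O3-C2 breaks. C7-O3 rises to a double bond, and C7-N5 drops to a single bond.

In each product, N5 carries the methyl group, C7 and C2. C7 is now a formyl carbon with O3 as its carbonyl oxygen. The product of the hydrogen member is an imide in which C2 is a formyl carbon as well. The product of the 4-(trifluoromethyl)phenyl member is an imide in which C2 is the carbonyl carbon of a benzoyl group that keeps the trifluoromethyl group on its ring.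

The geometries come from B3LYP-D3(BJ)/def2-SVP for both kinds of energy, the harmonic frequencies from the same level; which barrier is the lower is said only for gaps over 1.0 kcal/mol; either member's barrier starts from the reactant at its lowest located minimum; the level B3LYP-D3(BJ)/def2-SVP and the gas phase apply to every barrier here; the free energies are for 298.15 K, each molecule taken as an ideal gas at 1 atm.

In electronic energy the barrier is 22.4 kcal/mol for the 4-(trifluoromethyl)phenyl member and 22.8 kcal/mol for the hydrogen member: 0.4 kcal/mol apart, and so too close to call.

In free energy the calculation gives 21.2 kcal/mol for the 4-(trifluoromethyl)phenyl member and 22.7 kcal/mol for the hydrogen member: the two lie 1.5 kcal/mol apart, and the 4-(trifluoromethyl)phenyl member has the lower barrier.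

The 4-(trifluoromethyl)phenyl member's barrier moves by -1.2 kcal/mol from electronic energy to free energy, the hydrogen member's by -0.1 kcal/mol: the gap (the hydrogen member's barrier less the 4-(trifluoromethyl)phenyl member's) goes from +0.4 kcal/mol to +1.5 kcal/mol and so moves by 1.1 kcal/mol.

Across 141 counted pairs of 117 reactions in this class, 0.3 kcal/mol is the median size of a barrier's move and 0.3 kcal/mol that of a gap's; eight of ten gaps move by 0.6 kcal/mol or less; the order that is called in electronic energy, in 74 pairs, stands in free energy in 69, is turned round in none and is too close to call in 5; this pair is one of those counted.

As for a further pair of this class, the gap in electronic energy stands for the gap in free energy, give or take 0.6 kcal/mol in eight cases of ten; a barrier's own median move, 0.3 kcal/mol, does not exceed a gap's 0.3 kcal/mol; these numbers leave aside how near the harmonic treatment comes to the truth.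

This pair's own move of the gap, 1.1 kcal/mol, lies beyond the 0.6 kcal/mol that covers eight cases of ten; too close to call in electronic energy, the pair's order is called in free energy: the 4-(trifluoromethyl)phenyl member has the lower barrier.

How often such an estimate holds was counted on some computed cases of the class; for further cases it may hold less often.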